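This case begins with what a forecaster had in hand before any calculation: the drawn structures, the bonds that change, the level, the medium and the question asked. No computed number of any kind was available, neither a length nor an energy. The step as drawn is `C[C@H:2](C1CCCC1)[C:8](=O)[N:9]=[N+:6]=[N-:5]>>C[C@H:2](C1CCCC1)[N:9]=[C:8]=O.[N:6]#[N:5]`. The step drawn here, read from left to right, is a Curtius rearrangement. On the left of the arrow, C8 carries the carbonyl oxygen, C2 and N9, and the azide chain runs from N9 through N6 to N5. The carbon that moves bears a methyl group and a cyclopentyl ring. Read across the arrow, C2-N9 forms, C2-C8 breaks and N9-N6 breaks, while N6 and N5 leave as dinitrogen.

The forecaster pictured a three-centre arrangement with C2 bridging C8 and N9. It expected C2-C8 to be stretched yet unbroken. It also expected the forming C2-N9 contact to be the longer of the two, since the migrating group should have only begun to transfer. The forecaster judged that the large driving force should draw the transition state toward the reactants. It concluded that the reorganisation needed should still leave the transition state central. On the height of the climb, the forecaster argued that a branched secondary carbon should support the partial positive charge on the bridging atom better than a primary carbon would. It expected a barrier somewhat lower on that account than for a simple methyl migration. The forecaster inferred a single figure for the free energy barrier from that allowance.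

The calculation locates the saddle point, which has a single imaginary frequency of 554i cm-1. For the bond to the migrating carbon, the path begins with C2-C8 measuring 1.52 Å at the reactant end of the path and then comes to C2-C8 measuring 1.60 Å at the transition state. The forecast of 1.85 Å for C2-C8 is 0.25 Å longer than the calculated value. In the new bond to nitrogen, the computed path arrives at C2-N9 measuring 1.45 Å at the product end of the path, and on the way there stands C2-N9 measuring 2.20 Å at the transition state. The forecast of 2.05 Å for C2-N9 is 0.15 Å shorter than the calculated value and counts as a hit. The bond to the departing dinitrogen runs from N9-N6 measuring 1.24 Å at the reactant end of the path to N9-N6 measuring 1.78 Å at the transition state.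

How far each bond has come is a matter for bond orders, and the bond orders are of Wiberg's kind, in the IAO basis and the charges are IAO charges, at B3LYP-D3(BJ)/def2-SVP. The computed values are a C2-N9 bond order of 0.15 at the transition state, a C2-C8 bond order of 0.76 and an N9-N6 bond order of 0.49. Beside these stand a C8-N9 bond order of 1.45 and an N6-N5 bond order of 2.86. In terms of progress, C2-N9 stands at 14% of its change in bond order, while C2-C8 stands at 21% of its change in bond order. N9-N6 stands at 66% of its change in bond order. On average the three forming and breaking bonds stand at 34% of their change in bond order. The blind forecast that the transition state would be central does not hold: the transition state is early. On the sequence of events, along the path the bonds change in one stage, and along the path N9-N6 changes before C2-N9. The motion at the saddle point is shared out as well: N9-N6 makes up 75% of the stretching of the three forming and breaking bonds in the imaginary mode, and C2-N9 makes up 19% of the stretching of the three forming and breaking bonds in the imaginary mode. The charges on the departing nitrogen are 0.36 e on N6 at the reactant end of the path and then 0.14 e on N6 at the transition state.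

What remains is the height of the climb. The level is ωB97M-V/def2-TZVP//B3LYP-D3(BJ)/def2-SVP in the gas phase and the energies are given in free energy (low modes after Grimme, 1 M), unless something else is named; a barrier is counted from the minimum at the reactant end of the path. The step as a whole comes to a -59.7 kcal/mol reaction energy in free energy (low modes after Grimme, 1 M) between the minima at the two ends of the path at ωB97M-V/def2-TZVP//B3LYP-D3(BJ)/def2-SVP in the gas phase. For the climb itself, the barrier in free energy (low modes after Grimme, 1 M) above the minimum at the reactant end of the path in the gas phase, always with the saddle point and the minima on both sides as optimised at B3LYP-D3(BJ)/def2-SVP, comes to 30.3 kcal/mol at B3LYP-D3(BJ)/def2-SVP, 25.7 kcal/mol at B3LYP-D3(BJ)/6-31G(d), 27.1 kcal/mol at M06-2X/6-31G(d), 29.9 kcal/mol at PBE0-D3(BJ)/def2-TZVP and 22.5 kcal/mol at ωB97M-V/def2-TZVP. The blind forecast of 27.0 kcal/mol for the barrier in free energy (low modes after Grimme, 1 M) above the minimum at the reactant end of the path at ωB97M-V/def2-TZVP//B3LYP-D3(BJ)/def2-SVP in the gas phase lies 4.5 kcal/mol over the calculated value.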